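`O=[C:2]1[CH2:3][CH:8]=[C:1](C(F)(F)F)[CH2:7][O:5]1>>O=[C:2]=[O:5].FC(F)(F)[C:1]([CH:8]=[CH2:3])=[CH2:7]`

`O=[C:2]1[CH2:3][CH:8]=[C:1](c2ccc(F)cc2)[CH2:7][O:5]1>>O=[C:2]=[O:5].Fc1ccc([C:1]([CH:8]=[CH2:3])=[CH2:7])cc1`

Each of the two reactions drawn here, read from left to right, is a retro-hetero-Diels-Alder loss of carbon dioxide from a 3,6-dihydro-2-pyranone to a diene.

The single change between the two structures is the group on C1: the trifluoromethyl member carries a trifluoromethyl group there, and the 4-fluorophenyl member carries a 4-fluorophenyl group, attached through a ring carbon of the benzene ring. All other atoms of the two reactants are the same. Each reactant is a six-membered ring with one oxygen atom in it, one carbonyl group and one carbon-carbon double bond. Round the ring from the carbonyl carbon C2 stand the methylene carbon C3, the alkene carbon C8, the substituted alkene carbon C1, the methylene carbon C7 and the ring oxygen O5, which is bonded back to C2. In both members two bonds break, C3-C2 and C7-O5, and no bond forms between atoms that were unbonded. C3-C8, C1-C7 and O5-C2 each rise to a double bond, and C8-C1 drops to a single bond. The group sits on neither broken bond: C1 is bonded to C7, an end of C7-O5, and C1 is itself an end of C8-C1 and C1-C7. The products are carbon dioxide, made of C2, O5 and the carbonyl oxygen, and a diene with the chain C7, C1, C8, C3, which keeps the group on C1.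

The kind of energy and the medium stay the same throughout: electronic energy, in the gas phase; both members' barriers are counted from the reactant at its lowest located minimum; no structure is optimised anew for either level: the geometries are those of B3LYP-D3(BJ)/def2-SVP; two barriers that lie 1.0 kcal/mol or less apart count as too close to call.

At B3LYP/def2-SVP the calculation gives 43.0 kcal/mol for the trifluoromethyl member and 41.8 kcal/mol for the 4-fluorophenyl member; between the two lies a gap of 1.2 kcal/mol, the 4-fluorophenyl member being the lower.

At B3LYP-D3(BJ)/def2-SVP one finds a barrier of 42.2 kcal/mol for the trifluoromethyl member and of 41.0 kcal/mol for the 4-fluorophenyl member; between the two lies a gap of 1.2 kcal/mol, the 4-fluorophenyl member being the lower.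

From B3LYP/def2-SVP to B3LYP-D3(BJ)/def2-SVP the trifluoromethyl member's barrier moves by -0.8 kcal/mol and the 4-fluorophenyl member's by -0.8 kcal/mol; the gap, the 4-fluorophenyl member's barrier less the trifluoromethyl member's, stays at -1.2 kcal/mol: unchanged to the tenth.

Taking the counted pairs of the class together, 387 pairs of 306 reactions, the same change of level moves a barrier by 0.9 kcal/mol in the median and a pair's gap by 0.4 kcal/mol, sizes without sign; eight of ten gaps move by 1.0 kcal/mol or less; counted over the 253 pairs whose gap is called at B3LYP/def2-SVP: the same order at B3LYP-D3(BJ)/def2-SVP in 236, the other order in none, too close to call in 17; this pair is among those counted.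

Where a further pair of the class comes in, the estimate of the gap at B3LYP-D3(BJ)/def2-SVP is the gap at B3LYP/def2-SVP, to within 1.0 kcal/mol in eight cases of ten; a single barrier is another matter: its median move, 0.9 kcal/mol, is at least twice the gap's, 0.4 kcal/mol; the 1.0 kcal/mol comes from the spread of the gaps' moves and says nothing of the error of either level.

The gap of this pair moves by 0.0 kcal/mol, which lies within the 1.0 kcal/mol that covers eight cases of ten; the order of the two holds, with the 4-fluorophenyl member the lower at B3LYP/def2-SVP as at B3LYP-D3(BJ)/def2-SVP.

How often such an estimate holds was counted on some computed cases of the class; for further cases it may hold less often.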